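Start with the groups on the reacting atoms, and keep the drawing in front of you: `O=[S@:4](c1ccccc1)[O:3][CH2:6][C:2]#[C:5]c1c(F)c(F)c(F)c(F)c1F>>O=[S@:4](c1ccccc1)(=[O:3])[C:5](c1c(F)c(F)c(F)c(F)c1F)=[C:2]=[CH2:6]`. The step drawn here, read from left to right, is a [2,3] rearrangement of a propargyl sulfinate to an allenyl sulfone. What sits on the sulfur of the reactant? You can read off three partners for S4: a phenyl ring, a doubly bonded oxygen, and O3, the single-bonded oxygen that links sulfur to the methylene carbon C6. And what sits at the other end of the chain? C6 is joined to C2, C2 is triple-bonded to C5, and C5 bears a pentafluorophenyl ring. Now turn to the product. Here S4 carries two doubly bonded oxygens, the phenyl ring and C5, and that makes the sulfur a sulfone sulfur. C5 bears the pentafluorophenyl ring and a double bond to C2, and C2 has a second double bond to C6, now a terminal methylene carbon. Which bonds must change? As drawn, one bond forms and one breaks: C5-S4 forms, and C6-O3 breaks. Three further bonds differ between the two drawings. O3-S4 rises to a double bond, C2-C6 rises to a double bond, and C5-C2 is triple in the reactant and double in the product. What shape do the reacting atoms take at the saddle point? S4, O3, C6, C2 and C5 form a ring of five atoms there. As its zero a barrier has the reactant at its lowest located minimum; the structures are the gas-phase ones throughout, and a solvent model is laid on them in single-point calculations; every barrier here is an electronic energy at B3LYP-D3(BJ)/def2-SVP. From the gas phase to a conductor-like polarizable continuum model of toluene this step's barrier goes from 32.8 kcal/mol to 32.1 kcal/mol, a shift of -0.7 kcal/mol with the change of medium. Taking the 79 counted steps of the class together, the median shift of the barrier is -1.0 kcal/mol; eight of ten lie between -1.6 kcal/mol and -0.7 kcal/mol; this step belongs to those counted and lies at the upper edge of that span. When a further step of the class is taken up, its barrier in the gas phase less 1.0 kcal/mol stands for the one in the conductor-like model of toluene, in most cases within 0.6 kcal/mol, the span's greatest distance from the median; such a margin leaves the continuum model's own error aside; at 0.6 kcal/mol the margin is over half of the median's 1.0 kcal/mol: the rule says which way the barrier shifts rather than how far. This step's barrier by the rule is 32.8 kcal/mol less 1.0 kcal/mol, which is 31.8 kcal/mol; computed in the conductor-like model of toluene, the barrier is 32.1 kcal/mol, so that 0.3 kcal/mol lies between the two, inside the margin; had nothing been taken off, 0.7 kcal/mol would lie between the two.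

How often such an estimate holds was counted on some computed cases of the class; for further cases it may hold less often.

A basis as small as def2-SVP describes oxidised sulfur poorly. With the geometries unchanged, a better level, ωB97M-V/def2-TZVP, gives this step a gas-phase barrier of 26.0 kcal/mol.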